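The ring of reacting atoms at the saddle point of `F[C:2]([CH:4]=[CH2:6])=[CH2:8].c1coc(C[CH:9]=[O:3])c1>>F[C:2]1=[CH:4][CH2:6][O:3][C@H:9](Cc2ccco2)[CH2:8]1` has six atoms, C8, C2, C4, C6, O3 and C9, and its shape is endo. The step drawn here, read from left to right, is a hetero-Diels-Alder reaction of a diene with a heterodienophile.

Before any energy, what can the drawing itself settle? The diene `[CH2:6]=[CH:4][C:2](=[CH2:8])F` carries fluorine on C2, and its outer carbons are C6 and C8. In the heterodienophile `[O:3]=[CH:9]Cc1ccco1`, C9 is double-bonded to O3 and carries the methylene group that leads to the furan ring. Reading the two sides against each other, C8-C9 forms and C6-O3 forms. C8-C2 drops to a single bond, C4-C6 drops to a single bond, C9-O3 drops to a single bond, and C2-C4 rises to a double bond. The drawn product holds a ring of six atoms, with O3 in it and fluorine still on C2.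

The drawing puts no price on this change. How high is the barrier, and whose number is it? A sceptic asks where the geometries came from. The saddle point and the minima on both sides were optimised at B3LYP-D3(BJ)/def2-SVP, and PBE0-D3(BJ)/def2-TZVP and ωB97X-D/6-311+G(d,p) are single points on those geometries. What happens to the barrier from one of these levels to another, and in which direction? The level is B3LYP-D3(BJ)/def2-SVP in the gas phase, the energies are given in electronic energy and a barrier is counted from the separated molecules, unless something else is named.

Take the shifts before the barriers, one level at a time. Going from B3LYP-D3(BJ)/def2-SVP to PBE0-D3(BJ)/def2-TZVP//B3LYP-D3(BJ)/def2-SVP, in electronic energy in the gas phase, moves the barrier, counted from the separated molecules, by 0.5 kcal/mol: the two values count as about the same. For the remaining level, going from B3LYP-D3(BJ)/def2-SVP to ωB97X-D/6-311+G(d,p)//B3LYP-D3(BJ)/def2-SVP, in electronic energy in the gas phase, raises the barrier, counted from the separated molecules, by 4.0 kcal/mol.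

With the shifts known, what are the barriers themselves? The geometry's own level comes first, with a barrier of 19.4 kcal/mol in electronic energy above the separated molecules at B3LYP-D3(BJ)/def2-SVP in the gas phase. Next stands a barrier of 18.9 kcal/mol in electronic energy above the separated molecules at PBE0-D3(BJ)/def2-TZVP//B3LYP-D3(BJ)/def2-SVP in the gas phase. The third entry is a barrier of 23.4 kcal/mol in electronic energy above the separated molecules at ωB97X-D/6-311+G(d,p)//B3LYP-D3(BJ)/def2-SVP in the gas phase.

That leaves the other end of the path: what separates the drawn product from the two starting molecules? The geometry's own level has a reaction energy of -28.1 kcal/mol in electronic energy between the separate, relaxed molecules of the two sides at B3LYP-D3(BJ)/def2-SVP in the gas phase. Next comes a reaction energy of -32.7 kcal/mol in electronic energy between the separate, relaxed molecules of the two sides at PBE0-D3(BJ)/def2-TZVP//B3LYP-D3(BJ)/def2-SVP in the gas phase. The third entry is a reaction energy of -29.6 kcal/mol in electronic energy between the separate, relaxed molecules of the two sides at ωB97X-D/6-311+G(d,p)//B3LYP-D3(BJ)/def2-SVP in the gas phase.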